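`C=CC[N+:1](=[CH2:6])[O-:4].C1CC1[CH:5]=[CH2:8]>>C=CC[N:1]1[CH2:6][C@H:5](C2CC2)[CH2:8][O:4]1`

`C=CC[N+:1](=[CH2:6])[O-:4].COC[CH:5]=[CH2:8]>>C=CC[N:1]1[CH2:6][C@@H:5](COC)[CH2:8][O:4]1`

One class holds both reactions shown: taken from left to right as drawn, either one is a 1,3-dipolar cycloaddition of a nitrone to an alkene.

Between the two reactions one group changes, the one on C5: the cyclopropyl member carries a cyclopropyl ring there, the methoxymethyl member a methoxymethyl group. On the left-hand side of each reaction stand two separate molecules. One is the same nitrone in both members: the methylene carbon C6 is doubly bonded to N1, O4 is singly bonded to N1, N1 bears a formal positive charge, O4 bears a formal negative charge, and an allyl group sits on N1. The other is a terminal alkene, in which C5 is doubly bonded to the methylene carbon C8. On the right-hand side stands one uncharged molecule with a ring of five atoms, running N1, C6, C5, C8, O4. The new bonds are C6-C5 and O4-C8. C6-N1 drops to a single bond, and C5-C8 drops to a single bond. The changed group stands directly on C5, an atom whose bonds change: on the left-hand side C5 is an alkene carbon, on the right-hand side a ring carbon bonded to C6 and C8. The cyclopropyl member joins C5 through a carbon of its three-membered ring, and the methoxymethyl member through a methylene carbon that carries the oxygen.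

Lower means further towards the negative; at 1.0 kcal/mol or less apart, two reaction energies are too close to call; neither the kind of energy nor the level changes: each number is an electronic reaction energy at B3LYP-D3(BJ)/def2-SVP; reactants and products keep their gas-phase structures, and the solvent model is applied to these in a single-point calculation; right-hand side less left-hand side, taken between the separate, relaxed molecules of the two sides: that is either member's reaction energy.

In the gas phase, -29.3 kcal/mol is computed as the reaction energy of the cyclopropyl member, -32.4 kcal/mol as that of the methoxymethyl member; the methoxymethyl member's reaction energy is the lower of the two, by 3.1 kcal/mol.

In a conductor-like polarizable continuum model of acetonitrile the reaction energy of the cyclopropyl member is -26.1 kcal/mol and that of the methoxymethyl member -29.1 kcal/mol; the difference comes to 3.0 kcal/mol, and the lower value belongs to the methoxymethyl member.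

The difference, the methoxymethyl member's reaction energy less the cyclopropyl member's, is what a formal exchange would cost or give: the methoxymethyl member's reaction forwards together with the cyclopropyl member's backwards.

The cyclopropyl member's reaction energy shifts by +3.2 kcal/mol between the gas phase and the conductor-like model of acetonitrile; the methoxymethyl member's shifts by +3.3 kcal/mol; the difference between the two changes by 0.1 kcal/mol, from -3.1 kcal/mol to -3.0 kcal/mol.

For this class the count runs over 286 pairs, which draw on 353 reactions: this change of medium shifts a reaction energy by 3.9 kcal/mol and the difference within a pair by 0.7 kcal/mol, median sizes; in eight pairs out of ten the difference changes by at most 1.4 kcal/mol; a lower member can be named in the gas phase in 195 pairs: in the conductor-like model of acetonitrile the same member is lower in 161, the other in none, and the call is too close in 34; that count includes this pair.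

For one more pair from the class, the difference in the conductor-like model of acetonitrile can be put equal to the one in the gas phase, a rule that is off by 1.4 kcal/mol or less eight times out of ten; the ranking is kept in 161 of 195 ranked pairs; the 0.7 kcal/mol of a difference compares with 3.9 kcal/mol for a reaction energy on its own: at least double; the 1.4 kcal/mol reflects how the differences scatter, not how accurate the continuum model is.

Carried over unchanged, this pair's difference would be off by 0.1 kcal/mol, within the 1.4 kcal/mol allowed; and the methoxymethyl member keeps the lower reaction energy from the gas phase to the conductor-like model of acetonitrile.

How often such an estimate holds was counted on some computed cases of the class; for further cases it may hold less often.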